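Two carbon-carbon bonds have to be made in `C/[N+:4]([CH2-:6])=[CH:5]/C#N.Cl[C:9]#[CH:2]>>C[N:4]1[CH2:6][CH:2]=[C:9](Cl)[C@H:5]1C#N`: C5-C9 and C6-C2. As drawn, from left to right, this step is a 1,3-dipolar cycloaddition of an azomethine ylide to an alkyne. The reactant on the left holds a three-atom unit of C6, N4 and C5. C6 is a methylene carbon that carries the formal negative charge, N4 carries the formal positive charge, and C5 is a methine carbon joined to N4 by the double bond as drawn. N4 also bears a methyl group. C5 bears a cyano group and one hydrogen, while C6 bears two hydrogens and no further group. The partner is a two-carbon alkyne: C9 bears a chlorine atom, C2 bears one hydrogen, and the triple bond joins them. The labels pair the termini of the two molecules. C5, the carbon with the cyano group, meets C9, the carbon with the chlorine atom; C6, the methylene carbon, meets C2, the alkyne carbon with the hydrogen. The new C5-C9 bond therefore joins the cyano-bearing and chlorine-bearing carbons. The new C6-C2 bond joins the methylene carbon to the alkyne's hydrogen-bearing carbon. Nothing breaks outright in this step: C9-C2 drops from a triple to a double bond and stays in the product as the ring alkene. The closure gives a five-membered ring of N4, C6, C2, C9 and C5. In the product the formal charges are gone, and N4 is a neutral ring nitrogen that holds its methyl group and has single bonds to C6 and C5. C5 now carries four different groups, namely N4, C9, the cyano group and hydrogen, and it is drawn as a stereocentre with one configuration. The chlorine atom stays on C9, on the ring double bond, directly next to C5. C6 remains a methylene group, now between N4 and C2. The cyano group and the chlorine atom thus stand on neighbouring ring atoms. How far a bond has come means the share that it has made of its change in Wiberg bond order between the path's two ends; energies are electronic, at B3LYP-D3(BJ)/def2-SVP, in the gas phase, counted from the complex of the two partners. The barrier comes to 6.1 kcal/mol, the reaction energy to -73.9 kcal/mol. The saddle point in numbers: C5-C9 2.52 Å (bond order 0.18) and C6-C2 2.44 Å (bond order 0.22). 20%: so far, on the mean, the two forming bonds have come at the saddle point; over 123 steps of the class, computed alike, the median is 21%, and the middle eight tenths run from 15% to 23%: this step lies inside that span. Halved at the median of their reaction energies, -67.2 kcal/mol, these steps show a median of 19% at the saddle points of the more downhill half and of 22% in the other half: in this class the bonds have come less far at the saddle points of the more downhill steps; this step is of the more downhill half. Beside two other classes computed alike, from the most downhill on, each with its median reaction energy and the median of how far the bonds have come at its saddle points: this step's own class, 123 steps: -67.2 kcal/mol, 21%; 45 steps of the kind a 1,3-dipolar cycloaddition of an azimine to an alkene: -26.9 kcal/mol, 39%; 210 steps of the kind a Diels-Alder reaction of an azine with an alkene: -7.0 kcal/mol, 42%. At the more reliable ωB97M-V/def2-TZVP the median reaction energy for the Diels-Alder reaction of an azine with an alkene would be about -13 kcal/mol in place of -7.0 kcal/mol.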